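In `CC[S+:3]([CH2:2][CH3:5])[CH-:4]c1cccc(C#N)c1>>[CH2:5]=[CH2:2].CC[S:3][CH2:4]c1cccc(C#N)c1`, the bonds to be made and broken are named by three labels: H5-C4 forms, H5-C5 breaks and C2-S3 breaks.

As drawn, from left to right, this step is an alpha',beta elimination of a free sulfonium ylide over five centres, the ylide carbon taking the beta hydrogen, giving an alkene and a sulfide.

What is the reactant? It is the single molecule `CC[S+:3]([CH-:4]c1cccc(C#N)c1)[CH2:2][CH3:5]`. S3 carries the formal positive charge and is bonded to three carbons: C4, C2 and the methylene carbon of another ethyl group. C4 carries the formal negative charge, one hydrogen and a benzene ring, and that ring bears a cyano group meta to C4.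

Which atom bears H5 in the reactant? H5 stands on C5, the methyl carbon of the ethyl group whose methylene carbon is C2. C5 is bonded to C2, and C2 is bonded to S3.

What is new in the products? C5-C2 rises to a double bond, which gives `[CH2:5]=[CH2:2]`. The other product is `CC[S:3][CH2:4]c1cccc(C#N)c1`, in which S3 is neutral and bonded to two carbons, and C4 is a methylene carbon bearing the former H5.

The two barriers told here count from the reactant at its lowest located minimum; in this class one molecule passes through the saddle point; all at B3LYP-D3(BJ)/def2-SVP in the gas phase, the geometries and harmonic frequencies too. Zero-point energy is what a molecule's vibrations keep at absolute zero; a barrier takes in its change from starting point to saddle point. -2.6 kcal/mol: that is the correction of this step, whose barrier is 15.0 kcal/mol in electronic energy and 12.4 kcal/mol with zero-point energy. -2.2 kcal/mol is the median correction over 62 of the class's steps, and -2.4 kcal/mol to -1.9 kcal/mol holds four in five of them; the step told here lies under that range. Taking 2.2 kcal/mol off the electronic barrier of each of these steps gave the one with zero-point energy to within 0.3 kcal/mol in at least four cases in five: the margin to keep. Here: 12.8 kcal/mol with the median correction, 12.4 kcal/mol by the calculation: 0.4 kcal/mol apart, outside the margin. This step's electronic barrier is better taken from ωB97M-V/def2-TZVP, which on the same geometries gives 24.6 kcal/mol.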